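Two bonds have to form and two have to break in `C1CC1[NH2+:4][BH3-:3].C[C:5](c1ccoc1)=[O:8]>>C1CC1[NH:4][BH2:3].C[C@@H:5](c1ccoc1)[OH:8]`: H4-O8 and H3-C5 form, H4-N4 and B3-H3 break. What do the structures say about where these hydrogens start and end? H4 sits on N4 and H3 on B3, and B3 and N4 are bonded to each other, so both hydrogens leave one neighbouring pair of atoms. N4 also carries the cyclopropyl ring and a formal plus charge, and B3 carries a formal minus charge. On the other partner, C5 holds a methyl group, a furan ring and O8, and C5-O8 drops to a single bond.

As drawn, from left to right, this step is a transfer of two hydrogens from an amine borane to a carbonyl group.

What does the drawing leave open? It shows the two ends of the path and nothing of the saddle point between them. How high does that saddle point stand? How much energy separates the two sides? And how far does each answer depend on the level chosen?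

These questions need structures to stand on. The saddle point and the minima on both sides were optimised at B3LYP-D3(BJ)/def2-SVP in the gas phase, and each further level here is a single point on those structures. An energy also needs its terms fixed: unless something else is named, an energy here is an electronic energy at B3LYP-D3(BJ)/def2-SVP in the gas phase and a barrier is counted from the separated molecules.

So how high is the saddle point? The calculation gives a 2.5 kcal/mol barrier at B3LYP-D3(BJ)/def2-SVP in the gas phase, in electronic energy, above the separated molecules. And the two sides? Between them lies a -14.0 kcal/mol reaction energy at B3LYP-D3(BJ)/def2-SVP in the gas phase, in electronic energy, between the separate, relaxed molecules of the two sides.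

A careful reader asks next what another level says about the same structures. A second level brings a 3.5 kcal/mol barrier at PBE0-D3(BJ)/def2-TZVP//B3LYP-D3(BJ)/def2-SVP in the gas phase, in electronic energy, above the separated molecules. For the two sides, it brings a -14.7 kcal/mol reaction energy at PBE0-D3(BJ)/def2-TZVP//B3LYP-D3(BJ)/def2-SVP in the gas phase, in electronic energy, between the separate, relaxed molecules of the two sides.

What does a third level say? Single points on the same structures yield a 7.3 kcal/mol barrier at ωB97X-D/6-311+G(d,p)//B3LYP-D3(BJ)/def2-SVP in the gas phase, in electronic energy, above the separated molecules. The same question about the two sides brings a -16.2 kcal/mol reaction energy at ωB97X-D/6-311+G(d,p)//B3LYP-D3(BJ)/def2-SVP in the gas phase, in electronic energy, between the separate, relaxed molecules of the two sides.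

How large is the shift in the barrier against the level of the geometry? With B3LYP-D3(BJ)/def2-SVP as the reference, ωB97X-D/6-311+G(d,p)//B3LYP-D3(BJ)/def2-SVP gives a barrier, counted from the separated molecules, that is 4.8 kcal/mol higher, in electronic energy in the gas phase.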